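In `C[CH:3]([NH:5][NH:8]O)[CH:9](C)C>>C[CH-:3]/[NH+:5]=[N:8]/O.C[CH2:9]C` the bonds to be made and broken can be named from the labels: C9-H8 forms, while C3-C9 and N8-H8 break. H8 starts on N8, the nitrogen that also carries the hydroxyl group, and ends on C9. C9 is the carbon of the isopropyl group that is bonded to C3, and it leaves C3 as propane, `C[CH2:9]C`. The remaining fragment, `C[CH-:3]/[NH+:5]=[N:8]/O`, is drawn with a formal negative charge on C3, a formal positive charge on N5 and a double bond between the two nitrogens, N5 and N8. Breaking C3-C9 is what divides the one reactant into two products.

The saddle point of this step and the minima on both sides were optimised at B3LYP-D3(BJ)/def2-SVP. Every other level here is a single point on those geometries. How high does the saddle point stand at each level, and how far apart do the numbers of the levels lie? What reaction energy does each level assign to the same two ends of the path? For the figures that answer these questions, energies are given in electronic energy at B3LYP-D3(BJ)/def2-SVP in the gas phase, unless something else is named, and a barrier is counted from the minimum at the reactant end of the path.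

For this step the calculation finds a 71.2 kcal/mol barrier in electronic energy above the minimum at the reactant end of the path at B3LYP-D3(BJ)/def2-SVP in the gas phase. A single point on those structures gives a 78.4 kcal/mol barrier in electronic energy above the minimum at the reactant end of the path at M06-2X/def2-TZVP//B3LYP-D3(BJ)/def2-SVP in the gas phase. The remaining single point comes to a 79.0 kcal/mol barrier in electronic energy above the minimum at the reactant end of the path at ωB97M-V/def2-TZVP//B3LYP-D3(BJ)/def2-SVP in the gas phase.

Now the two ends of the path. The geometry's own level assigns the step a reaction energy of 25.4 kcal/mol in electronic energy between the minima at the two ends of the path at B3LYP-D3(BJ)/def2-SVP in the gas phase. The first single point yields a reaction energy of 31.0 kcal/mol in electronic energy between the minima at the two ends of the path at M06-2X/def2-TZVP//B3LYP-D3(BJ)/def2-SVP in the gas phase. The second comes to a reaction energy of 31.8 kcal/mol in electronic energy between the minima at the two ends of the path at ωB97M-V/def2-TZVP//B3LYP-D3(BJ)/def2-SVP in the gas phase.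

What remains is the size of the difference from the geometry's own level, taken in the same order. Set against B3LYP-D3(BJ)/def2-SVP, M06-2X/def2-TZVP//B3LYP-D3(BJ)/def2-SVP raises the barrier, counted from the minimum at the reactant end of the path, by 7.1 kcal/mol, both in electronic energy in the gas phase. For the remaining level, set against B3LYP-D3(BJ)/def2-SVP, ωB97M-V/def2-TZVP//B3LYP-D3(BJ)/def2-SVP raises the barrier, counted from the minimum at the reactant end of the path, by 7.8 kcal/mol, both in electronic energy in the gas phase.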